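`C[C:2](=[S:5])[O:7][c:4]1ccccc1Oc1ccccc1>>C[C:2]([S:5][c:4]1ccccc1Oc1ccccc1)=[O:7]`

`C[C:2](=[S:5])[O:7][c:4]1ccccc1C1OCCO1>>C[C:2]([S:5][c:4]1ccccc1C1OCCO1)=[O:7]`

The pair shown is made of two reactions of a single class: each time, from left to right as drawn, a 1,3 shift of an aryl group from oxygen to sulfur in O-aryl thiono compounds.

One group is exchanged between the two reactions, and it stands on the ring carbon next to C4: the phenoxy member carries a phenoxy group there, the 1,3-dioxolan-2-yl member a 1,3-dioxolan-2-yl group. In the phenoxy member this group is an oxygen atom that links the ring carbon to a second benzene ring. In the 1,3-dioxolan-2-yl member it is a saturated five-membered ring of three carbons and two oxygens, attached through the carbon that lies between the two ring oxygens. The left-hand side of each reaction is a thiono compound: C2 bears a methyl group, S5 and O7, and O7 is joined to the benzene ring at C4. The right-hand side of each is a thioester, an isomer of the left-hand side, with S5 between C2 and C4. The bond changes are the same in both members. C4-S5 is a new bond and C4-O7 is lost; O7-C2 rises to a double bond and C2-S5 drops to a single bond. The exchanged group stands on none of the four atoms C2, C4, S5 and O7. On the left-hand side its ring carbon neighbours C4, the atom that holds O7; on the right-hand side that ring carbon neighbours C4, the atom that holds S5.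

Lower means further towards the negative; at 1.0 kcal/mol or less apart, two reaction energies are too close to call; what is compared throughout is the electronic reaction energy at B3LYP-D3(BJ)/def2-SVP; either member's reaction energy is a difference between the reactant and the product, each at its lowest located minimum: right-hand side less left-hand side; in the solvent model no structure is relaxed again: reactants and products stand as optimised in the gas phase. In the gas phase the reaction energy of the phenoxy member is -11.9 kcal/mol and that of the 1,3-dioxolan-2-yl member -10.0 kcal/mol: the phenoxy member is lower in reaction energy by 1.9 kcal/mol. The reaction energies in a conductor-like polarizable continuum model of toluene are -12.2 kcal/mol (the phenoxy member) and -10.4 kcal/mol (the 1,3-dioxolan-2-yl member): a difference of 1.8 kcal/mol, and the phenoxy member lies lower. The 1,3-dioxolan-2-yl member's reaction energy less the phenoxy member's equals the energy of an exchange on paper, in which the 1,3-dioxolan-2-yl member's reaction runs forwards and the phenoxy member's backwards. The shifts from the gas phase to the conductor-like model of toluene are -0.3 kcal/mol (the phenoxy member) and -0.4 kcal/mol (the 1,3-dioxolan-2-yl member); the difference between the two changes by 0.1 kcal/mol, from +1.9 kcal/mol to +1.8 kcal/mol. In this class, where 160 pairs of 145 reactions are counted, one reaction energy shifts by 0.3 kcal/mol and a pair's difference by 0.1 kcal/mol (median sizes); in eight pairs out of ten the difference changes by 0.3 kcal/mol at most; a lower member is named in the gas phase in 60 pairs; in the conductor-like model of toluene that member stays lower in 53, gives way in none, and the call is too close in 7; this pair is one of the pairs counted for the class. Looking ahead to the next pair of this class, the difference in the conductor-like model of toluene can be put equal to the one in the gas phase, a rule that is off by 0.3 kcal/mol or less eight times out of ten; the lower member stays the lower in 53 of 60 pairs that can be ranked; for a single reaction energy the median shift is 0.3 kcal/mol: at least twice a difference's 0.1 kcal/mol; what is measured is the change of medium, not the error of the continuum model. The rule, applied to this pair, misses by 0.1 kcal/mol, within the 0.3 kcal/mol allowed; in the gas phase as in the conductor-like model of toluene, the lower reaction energy belongs to the phenoxy member.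

How often such an estimate holds was counted on some computed cases of the class; for further cases it may hold less often.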